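`Cc1ccc([CH2:8][S:1][S@@:3](C(C)C)=[O:9])cc1`

A para-tolyl group sits on C8, a methylene carbon that carries two hydrogens, H8 among them, and has its remaining bond to S1. S1 is bonded to S3, and S3 bears an isopropyl group and a double bond to O9; S3 is a stereocentre as drawn. The step as drawn is `Cc1ccc([CH2:8][S:1][S@@:3](C(C)C)=[O:9])cc1>>Cc1ccc([CH:8]=[S:1])cc1.CC(C)[S:3][OH:9]`. The step drawn here, read from left to right, is a syn elimination of a thiosulfinate over five centres, giving a thiocarbonyl compound and a sulfenic acid. The reactant `Cc1ccc([CH2:8][S:1][S@:3](=[O:9])C(C)C)cc1` is one molecule holding the chain C8, S1, S3, O9, with H8 on C8 at one end and O9 at the other. Three drawn changes define the step: the C8-H8 bond breaks, the S1-S3 bond breaks, and the new H8-O9 bond forms. The C8-S1 bond rises to a double bond, and the S3-O9 bond drops to a single bond. At the saddle point the reacting atoms C8, S1, S3, O9 and H8 form a ring of five atoms. In the thiocarbonyl compound `Cc1ccc([CH:8]=[S:1])cc1`, C8 bears one hydrogen beside its aryl ring and S1 is terminal; in the sulfenic acid `CC(C)[S:3][OH:9]`, O9 bears the former H8 as a hydroxyl group and the stereocentre at S3 is gone. The class here is one where one molecule passes through the saddle point; the barriers stand above the reactant at its lowest located minimum, and B3LYP-D3(BJ)/def2-SVP supplied energies, geometries and harmonic frequencies, for an ideal gas at 298.15 K and 1 atm. A Gibbs free energy of activation adds to the electronic barrier the changes in zero-point energy, thermal enthalpy and, times minus the temperature, entropy. This step shows 16.4 kcal/mol as electronic barrier and 12.4 kcal/mol in free energy, hence a correction of -4.0 kcal/mol. One molecule keeps its translation and nearly all its rotation: the entropy term alone comes to -0.2 kcal/mol. Among 96 steps of this class the correction runs from -4.1 kcal/mol to -2.8 kcal/mol in four cases of five, with -3.2 kcal/mol as its median; the step told here lies inside that range. The rule to carry over: electronic barrier less 3.2 kcal/mol gives the barrier in free energy, within 0.9 kcal/mol for at least four in five counted steps. For this step the median correction gives 13.2 kcal/mol, the computed barrier 12.4 kcal/mol: a gap of 0.8 kcal/mol, inside the margin. A basis as small as def2-SVP describes oxidised sulfur poorly. B3LYP-D3(BJ)/def2-SVP puts this step's electronic barrier too low: on the same geometries ωB97M-V/def2-TZVP gives 27.1 kcal/mol.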